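How high is the barrier of this step, and how much does the number depend on the level of theory?

Let us begin with the groups on the atoms that change, in `CC(C)[C@@:2]1(C)[CH:3]=[CH:6][C:1]1=O>>CC(C)/[C:2](C)=[CH:3]/[CH:6]=[C:1]=O`. On the left, C2 carries a methyl group and an isopropyl group, and it is bonded to the carbonyl carbon C1. C1 holds the oxygen, C3 and C6 each hold one hydrogen, and a double bond joins C3 to C6. These four carbons make up a four-membered ring. On the right, that ring is gone and the atoms form an open chain. C1-C2 breaks. C6-C3 drops to a single bond. C3-C2 rises to a double bond, and C1-C6 rises to a double bond, in the same step. C1 still holds the oxygen by its double bond, and the methyl and isopropyl groups stay on C2.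

The step drawn here, read from left to right, is an electrocyclic ring opening of a cyclobutenone to a vinylketene.

Now to the energies. The saddle point and the minima on both sides were optimised at B3LYP-D3(BJ)/def2-SVP, in gas phase, and each of the other three levels is a single point on those structures. That leaves some open questions. How high is the barrier at the level of the geometry? Where does the product lie relative to the reactant? What does each of the other levels give on these structures, and what is the shift in each case?

Barriers are counted from the reactant at its lowest located minimum; unless something else is named they are given in electronic energy, in the gas phase, at B3LYP-D3(BJ)/def2-SVP. Passing the saddle point takes a 27.7 kcal/mol barrier in electronic energy above the reactant at its lowest located minimum at B3LYP-D3(BJ)/def2-SVP in the gas phase. The whole step comes out with a reaction energy of -5.4 kcal/mol in electronic energy between the reactant and the product, each at its lowest located minimum at B3LYP-D3(BJ)/def2-SVP in the gas phase.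

What does B3LYP/6-31G(d) make of the same structures? The saddle point now stands at a 27.2 kcal/mol barrier in electronic energy above the reactant at its lowest located minimum at B3LYP/6-31G(d)//B3LYP-D3(BJ)/def2-SVP in the gas phase. The step as a whole has a reaction energy of -5.6 kcal/mol in electronic energy between the reactant and the product, each at its lowest located minimum at B3LYP/6-31G(d)//B3LYP-D3(BJ)/def2-SVP in the gas phase. In electronic energy in the gas phase, the change from B3LYP-D3(BJ)/def2-SVP to B3LYP/6-31G(d)//B3LYP-D3(BJ)/def2-SVP moves the barrier, counted from the reactant at its lowest located minimum, by 0.5 kcal/mol, which counts as about the same.

And M06-2X/6-31G(d), which shares its basis set with the level before it? This single point yields a 31.7 kcal/mol barrier in electronic energy above the reactant at its lowest located minimum at M06-2X/6-31G(d)//B3LYP-D3(BJ)/def2-SVP in the gas phase. For the whole step it yields a reaction energy of -1.8 kcal/mol in electronic energy between the reactant and the product, each at its lowest located minimum at M06-2X/6-31G(d)//B3LYP-D3(BJ)/def2-SVP in the gas phase. In electronic energy in the gas phase, the change from B3LYP-D3(BJ)/def2-SVP to M06-2X/6-31G(d)//B3LYP-D3(BJ)/def2-SVP raises the barrier, counted from the reactant at its lowest located minimum, by 4.0 kcal/mol.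

And last, what of PBE0-D3(BJ)/def2-SVP, which shares its basis set with the level of the geometry? Here the saddle point stands at a 30.5 kcal/mol barrier in electronic energy above the reactant at its lowest located minimum at PBE0-D3(BJ)/def2-SVP//B3LYP-D3(BJ)/def2-SVP in the gas phase. The two ends of the step are separated by a reaction energy of -0.8 kcal/mol in electronic energy between the reactant and the product, each at its lowest located minimum at PBE0-D3(BJ)/def2-SVP//B3LYP-D3(BJ)/def2-SVP in the gas phase. In electronic energy in the gas phase, the change from B3LYP-D3(BJ)/def2-SVP to PBE0-D3(BJ)/def2-SVP//B3LYP-D3(BJ)/def2-SVP raises the barrier, counted from the reactant at its lowest located minimum, by 2.8 kcal/mol.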